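`c1ccc([C:1]#[N+:9][CH2-:3])cc1.C1COC([C:7]#[CH:6])O1`

What does a phenyl group in place of hydrogen on C1 do to the barrier when a nitrile ylide adds across an alkyne?

The reaction of the phenyl member is drawn as `c1ccc([C:1]#[N+:9][CH2-:3])cc1.C1COC([C:7]#[CH:6])O1>>c1ccc([C:1]2=[N:9][CH2:3][CH:6]=[C:7]2C2OCCO2)cc1`. In the hydrogen member the ylide is `[CH:1]#[N+:9][CH2-:3]`, and the alkyne `[CH:6]#[C:7]C1OCCO1` stays the same. The varied group sits directly on C1, an atom that takes on a new bond, C1-C7. In the ylide, C1 is joined to N9, and N9 is joined to C3, a methylene end. On the alkyne, C7 bears the dioxolane ring and C6 bears a hydrogen. Two bonds form, C1-C7 and C3-C6. C7-C6 is drawn triple in the alkyne and double in the product, and C1-N9 likewise goes from triple in the ylide to double in the product. The new ring has five members, one of them nitrogen.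

From these structures the forecaster reasoned that a phenyl ring would conjugate with the ylide and spread its charge separation over the arene. A dipole stabilised in this way should be less eager to bend into the transition state. The forecaster reasoned that a phenyl on C1 would also come close to the dioxolane on C7 and would twist out of conjugation. Hydrogen should bring neither penalty. The forecaster concluded that the hydrogen member would have the lower barrier, and it expected the two effects to reinforce each other in the size of the gap.

What follows is electronic energy at ωB97M-V/def2-TZVP on geometries from B3LYP-D3(BJ)/def2-SVP in the gas phase wherever nothing else is named, with each barrier counted from the complex of the two partners. The blind forecast that the hydrogen member would have the lower barrier does not hold: the barrier in electronic energy above the complex of the two partners at ωB97M-V/def2-TZVP//B3LYP-D3(BJ)/def2-SVP in the gas phase for the hydrogen member, 9.5 kcal/mol, is higher than that for the phenyl member, 7.8 kcal/mol. As for the size of the gap, the blind forecast of 3.0 kcal/mol for the gap by which the hydrogen member would lie below the other, both barriers taken in electronic energy above the complex of the two partners at ωB97M-V/def2-TZVP//B3LYP-D3(BJ)/def2-SVP in the gas phase, came out 4.7 kcal/mol too large. In the calculation, the barrier in electronic energy above the complex of the two partners at ωB97M-V/def2-TZVP//B3LYP-D3(BJ)/def2-SVP in the gas phase of the phenyl member lies 1.7 kcal/mol below that of the hydrogen member.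

Now each transition state, with C1-C7 as the bond at the changed atom and C3-C6 as its partner. By bond order is meant the Wiberg bond order in the IAO basis, at B3LYP-D3(BJ)/def2-SVP. Bond by bond, C3-C6 and C1-C7 are about equally far along at the transition state of the hydrogen member. At the transition state of the phenyl member, C3-C6 and C1-C7 are about equally far along. Across the pair, the two members are about the same in the mean share of their change in bond order that the two forming bonds have made, the share of its change in bond order that C1-C7 has made, the share of its change in bond order that C3-C6 has made and the synchronicity, all at the transition state. On the position along the path, the transition state is early in both members.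

Where the step ends, the reaction energy in electronic energy between the minima at the two ends of the path at ωB97M-V/def2-TZVP//B3LYP-D3(BJ)/def2-SVP in the gas phase for the hydrogen member, -95.1 kcal/mol, and that for the phenyl member, -95.1 kcal/mol, are about the same.

A second pair of barriers stands beside these. The hydrogen member has a barrier for the hydrogen member of 8.7 kcal/mol in electronic energy above the complex of the two partners at B3LYP-D3(BJ)/def2-SVP in the gas phase. The phenyl member has a barrier for the phenyl member of 6.3 kcal/mol in electronic energy above the complex of the two partners at B3LYP-D3(BJ)/def2-SVP in the gas phase.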